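`O=[C:9]=[CH:5]C(F)(F)F.O=[C:2]=[CH:7]C(F)(F)F`

The forecaster could see two drawn molecules, the ring they make, and the list of bonds that change. It could see no energy, no length and no charge from any calculation.

The two starting molecules are the same compound: partner A is `O=C=CC(F)(F)F`, which bears C5 and C9, and partner B is `O=C=CC(F)(F)F`, which bears C2 and C7. Each carries a trifluoromethyl group on its hydrogen-bearing carbon, C5 in one and C7 in the other, and an oxygen on the neighbouring carbon, C9 or C2. The product `O=[C:2]1[C@H:5](C(F)(F)F)[C:9](=O)[C@H:7]1C(F)(F)F` is a four-membered ring with two carbonyl groups. To get there, C5-C2 forms and C9-C7 forms, joining the partners head to tail.

The forecaster reasoned that the hydrogen-bearing carbon of one molecule would attack the oxygen-bearing carbon of the other, and that the second new bond would close afterwards on the same slope. It expected C5-C2 to be the more advanced contact at the saddle point, and it expected C9-C7 to be still long there. The trifluoromethyl groups, the forecaster thought, would pull electron density away from the carbons that bear them. It reasoned that this would make the oxygen-bearing carbons keener to be attacked, but that it would also weaken the attacking carbons. The forecaster argued that the two groups would get in each other's way, mistakenly taking them to end up on the same side of a small ring, though the drawn product has them on opposite sides. It expected a further cost in free energy from bringing two molecules into one. The forecaster concluded that the barrier should lie above that of a plain alkyl analogue. On the look of the saddle point, the forecaster judged that one bond would be largely made and the other hardly started, and that the two fragments would keep much of their starting shape. Its guess for the position was central.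

Now to the geometry of the optimised saddle point. The contact between the attacking carbon and the carbonyl carbon comes out as C5-C2 measuring 1.73 Å at the transition state. For this bond, the forecast of 1.92 Å for C5-C2 was 0.19 Å too long. The other contact appears as C9-C7 measuring 2.54 Å. The forecast of 2.60 Å for C9-C7 was 0.06 Å too long, which counts as a hit.

How far along are the two bonds? A word on definitions is needed here: by bond order is meant the Wiberg bond order in the IAO basis, by charge the IAO charge, at B3LYP-D3(BJ)/def2-SVP. By that count, C5-C2 stands at 70% of its change in bond order at the transition state, and C9-C7 stands at 19% of its change in bond order. Averaging them, the two forming bonds have made 45% of their change in bond order on average. Regarding where the saddle point lies on the way from reactants to ring, the blind forecast that the transition state would be central holds: this is a central transition state.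

Electrons move between the partners as well: partner A has given up 0.37 e of charge at the transition state, and partner B has taken up 0.37 e of charge at the transition state.

That leaves the height of the climb. The convention is this: barriers are counted from the separated molecules; unless something else is named they are given in free energy (harmonic, 1 M), in the gas phase, at M06-2X/def2-TZVP//B3LYP-D3(BJ)/def2-SVP. Bending the two molecules into shape has a price, and the electronic distortion energy of partner B at B3LYP-D3(BJ)/def2-SVP in the gas phase, 28.6 kcal/mol, is larger than that of partner A, 13.2 kcal/mol. Against that stands an electronic interaction energy of -22.2 kcal/mol between the two distorted partners at the transition state at B3LYP-D3(BJ)/def2-SVP in the gas phase. The ring itself comes with a -3.2 kcal/mol reaction energy in free energy (harmonic, 1 M) between the separate, relaxed molecules of the two sides at M06-2X/def2-TZVP//B3LYP-D3(BJ)/def2-SVP in the gas phase. For the climb, the calculation arrives at a 38.8 kcal/mol barrier in free energy (harmonic, 1 M) above the separated molecules at M06-2X/def2-TZVP//B3LYP-D3(BJ)/def2-SVP in the gas phase. Set against this number, the blind forecast of 27.0 kcal/mol for the barrier in free energy (harmonic, 1 M) above the separated molecules at M06-2X/def2-TZVP//B3LYP-D3(BJ)/def2-SVP in the gas phase was 11.8 kcal/mol too low.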